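`N#CC/C=[C:2]1/[CH2:6][C:4](=O)[O:8]1`

The bonds to watch are C6-C4 and O8-C2 in `N#CC/C=[C:2]1/[CH2:6][C:4](=O)[O:8]1>>N#CCC=[C:2]=[CH2:6].O=[C:4]=[O:8]`. The step drawn here, read from left to right, is a loss of carbon dioxide from a 4-alkylidene beta-lactone to an allene.

What is the reactant? It holds a four-membered ring of C2, C6, C4 and O8, in which C4 is a carbonyl carbon and O8 the ring oxygen. C6 is a methylene carbon with two hydrogens.

What stands on C2? A double bond outside the ring runs to a carbon with one hydrogen, and that carbon bears a methylene link to the cyano group.

Which bonds change? C6-C4 breaks, and O8-C2 breaks.

What do the fragments become? C6-C2 rises to a double bond, with C2 as the middle carbon of the allene and C6 as its methylene end. C4-O8 rises to a double bond, which gives carbon dioxide with C4 at its centre.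

Every barrier is taken from the reactant at its lowest located minimum; all barriers rest on electronic energies from B3LYP-D3(BJ)/def2-SVP; the structures are the gas-phase ones throughout, and a solvent model is laid on them in single-point calculations. For this step the calculation gives a barrier of 47.6 kcal/mol in the gas phase and of 46.6 kcal/mol in a conductor-like polarizable continuum model of toluene, a shift of -1.0 kcal/mol with the change of medium. Looking at all 60 counted steps of this class, the median shift of the barrier is -1.1 kcal/mol; eight of ten lie between -1.9 kcal/mol and -0.2 kcal/mol; this step belongs to those counted and lies within that span. Where a further step of this class comes in, the class's rule gives that step's barrier in the conductor-like model of toluene as the one in the gas phase less 1.1 kcal/mol, the margin being 0.9 kcal/mol, the span's greatest distance from the median; the margin tells how well the one medium's barrier can stand in for the other's, nothing on the continuum model's accuracy; with 0.9 kcal/mol of margin on 1.1 kcal/mol, eight cases of ten share the sign of the shift, while its size runs from -1.9 kcal/mol to -0.2 kcal/mol. This step's barrier by the rule is 47.6 kcal/mol less 1.1 kcal/mol, which is 46.5 kcal/mol; the barrier computed in the conductor-like model of toluene is 46.6 kcal/mol, a distance of 0.1 kcal/mol, inside the margin; with nothing taken off the gap would be 1.0 kcal/mol.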